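If one saddle point has a single structure, how can its barrier be several different numbers?

Let us start with the bonds in `O=[C:1]=[CH:3]Br.C[Si](C)(C)CC[CH:8]=[O:5]>>C[Si](C)(C)CC[C@H:8]1[C@H:3](Br)[C:1](=O)[O:5]1`. C3-C8 forms and C1-O5 forms, while C3-C1 drops to a single bond and C8-O5 drops to a single bond. C3 keeps its bromine, C8 keeps the chain that ends in the trimethylsilyl group, and C1 keeps its outer oxygen as the carbonyl oxygen of the product. The product `C[Si](C)(C)CC[C@@H]1OC(=O)[C@H]1Br` carries a ring of four atoms. As drawn, from left to right, this step is a [2+2] cycloaddition of a ketene with a carbonyl compound to a beta-lactone.

Your question now splits into three smaller ones. How high does the saddle point stand above the two molecules? What becomes of that height when the same structures are handed to other levels of theory? And what becomes of it when a continuum medium surrounds them?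

We need a convention before any energy can mean something: the level is ωB97M-V/def2-TZVP//B3LYP-D3(BJ)/def2-SVP in the gas phase and the energies are given in electronic energy, unless something else is named; a barrier is counted from the separated molecules. Under that convention, the step has a 16.6 kcal/mol barrier in electronic energy above the separated molecules at ωB97M-V/def2-TZVP//B3LYP-D3(BJ)/def2-SVP in the gas phase.

Now change the way the energy is evaluated and leave the structures alone. Keeping the structures of the saddle point and of the minima on both sides as B3LYP-D3(BJ)/def2-SVP gave them, the barrier in electronic energy above the separated molecules in the gas phase is 12.5 kcal/mol at B3LYP-D3(BJ)/def2-SVP, 11.2 kcal/mol at B3LYP-D3(BJ)/6-31G(d), 10.3 kcal/mol at PBE0-D3(BJ)/def2-SVP, 11.4 kcal/mol at PBE0-D3(BJ)/def2-TZVP and 16.6 kcal/mol at ωB97M-V/def2-TZVP. Each of those values belongs to one and the same saddle point.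

Three of them can also be read as shifts against the level that supplied the structures. The next comparison starts there: in electronic energy in the gas phase, the change from B3LYP-D3(BJ)/def2-SVP to B3LYP-D3(BJ)/6-31G(d)//B3LYP-D3(BJ)/def2-SVP lowers the barrier, counted from the separated molecules, by 1.3 kcal/mol. Another comparison has the same starting point: in electronic energy in the gas phase, the change from B3LYP-D3(BJ)/def2-SVP to PBE0-D3(BJ)/def2-SVP//B3LYP-D3(BJ)/def2-SVP lowers the barrier, counted from the separated molecules, by 2.2 kcal/mol. A third one completes the set: in electronic energy in the gas phase, the change from B3LYP-D3(BJ)/def2-SVP to PBE0-D3(BJ)/def2-TZVP//B3LYP-D3(BJ)/def2-SVP lowers the barrier, counted from the separated molecules, by 1.1 kcal/mol.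

Last comes the medium, which is a separate question from the level. One such shift opens the series: going from the gas phase to the SMD (solvation model based on density) continuum model of acetonitrile at B3LYP-D3(BJ)/def2-SVP, in electronic energy, lowers the barrier, counted from the separated molecules, by 2.1 kcal/mol. Next, going from the gas phase to a conductor-like polarizable continuum model of toluene at B3LYP-D3(BJ)/def2-SVP, in electronic energy, moves the barrier, counted from the separated molecules, by 0.5 kcal/mol, which counts as about the same. Finally, going from the gas phase to the SMD (solvation model based on density) continuum model of toluene at B3LYP-D3(BJ)/def2-SVP, in electronic energy, moves the barrier, counted from the separated molecules, by 0.8 kcal/mol, which counts as about the same.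

Where does the step lead, then, once the ring has closed? The path has a reaction energy of -30.0 kcal/mol in electronic energy between the minima at the two ends of the path at B3LYP-D3(BJ)/def2-SVP in the gas phase. The same path shows a reaction energy of -32.7 kcal/mol in electronic energy between the minima at the two ends of the path at ωB97M-V/def2-TZVP//B3LYP-D3(BJ)/def2-SVP in the gas phase.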